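Shown `[NH2:5][C:4](=O)[CH2:1][C@H:3]1[CH2:7][O:2]1` and told it splits into `[CH2:1]=[C:4]=O` and `[NH2:5][CH2:7][CH:3]=[O:2]`, the forecaster thought at once of a single fragmentation in which all four bonds would form or break as one event. The drawn structures say what must happen. N5-C7 forms. C7-O2 breaks, which opens the three-membered ring. C1-C3 breaks, which separates the two fragments. N5-C4 breaks, which frees the nitrogen from the carbonyl carbon.

What would one need to know to guess the climb? The forecaster reasoned that an amide nitrogen should be a poor nucleophile, since its lone pair would be shared with the carbonyl group. It thought that C7 would offer no activation and that C1 would carry nothing to stabilise the departing fragment, which is mistaken except as regards extra substituents: the strain of the epoxide activates C7, and C1 carries the amide carbonyl group. The forecaster argued that the carbon-carbon cleavage would have to lean on the carbonyl group forming at C3 and on the ketene forming at C4. It reasoned that turning an amide into a ketene should be costly, so the forecaster expected a very high barrier.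

And the geometry? The forecaster held that C1-C3 should be strongly stretched at the saddle point, since that bond would be the one that sets the fragments free. It thought that N5-C4 would start with double-bond character and would have to stretch a good deal, and it expected the bonding of nitrogen to C7 to assist that rupture. The forecaster judged that the breaking would be advanced while the new nitrogen-carbon bond would be only partly made, so it guessed a central transition state.

Now to what the calculation gives. Which distances does the saddle point have? The reacting atoms form a ring of six atoms there, and the calculation gives 1.92 Å for N5-C7 and 2.12 Å for C7-O2 and 1.61 Å for C1-C3 and 1.49 Å for N5-C4 at the transition state. Where did the two bonds in question start? The calculation puts C1-C3 at 1.51 Å at the reactant end of the path and N5-C4 at 1.37 Å.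

How far has each bond gone? A convention is needed for that: charges are IAO charges and bond orders are Wiberg bond orders in the IAO basis, at B3LYP-D3(BJ)/def2-SVP. By that measure, C7-O2 has covered 68% of the way to its product bond order at the transition state, and N5-C7 has covered 50% of the way to its product bond order. For the other pair, C1-C3 has covered 16% of the way to its product bond order, and N5-C4 has covered 25% of the way to its product bond order. Averaged over the set, the four forming and breaking bonds have made 40% of their change in bond order on average. Which motion carries the molecule over the top? The calculation finds a single imaginary frequency of 558i cm-1, and of the stretching of the four forming and breaking bonds in the imaginary mode, N5-C7 makes up 63%. What of the sequence? Along the path C7-O2 changes before C1-C3, and along the path N5-C7 changes before N5-C4. Is there a pause between these events? Along the path the bonds change in one stage.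

How high is the climb? One more convention has to be fixed: energies are given in electronic energy at ωB97M-V/def2-TZVP//B3LYP-D3(BJ)/def2-SVP in the gas phase, unless something else is named, and a barrier is counted from the minimum at the reactant end of the path. The calculation gives a barrier of 58.3 kcal/mol in electronic energy above the minimum at the reactant end of the path at ωB97M-V/def2-TZVP//B3LYP-D3(BJ)/def2-SVP in the gas phase. How much depends on the functional? On this one geometry the barrier in electronic energy above the minimum at the reactant end of the path in the gas phase comes to 55.1 kcal/mol at B3LYP-D3(BJ)/def2-SVP, 62.2 kcal/mol at M06-2X/def2-TZVP and 58.3 kcal/mol at ωB97M-V/def2-TZVP.

What became of each guess? On the height: the blind forecast of 58.0 kcal/mol for the barrier in electronic energy above the minimum at the reactant end of the path at ωB97M-V/def2-TZVP//B3LYP-D3(BJ)/def2-SVP in the gas phase came out 0.3 kcal/mol too low, which counts as a hit. On the carbon-carbon distance: the blind forecast of 2.15 Å for C1-C3 at the transition state came out 0.54 Å too long. On the amide bond: the forecast of 1.85 Å for N5-C4 came out 0.36 Å too long. On the look of the saddle point: the blind forecast that the transition state would be central does not hold: the transition state is early.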